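For the step `CC(C)(C)[CH:3]=[N+:7]=[N-:1].N#CC[C:6]#[CH:2]>>CC(C)(C)[C@@H:3]1[N:7]=[N:1][C:6](CC#N)=[CH:2]1`, how high is the barrier, how long are the forming bonds at the transition state, and where on the path does that transition state lie?

The forecaster could see only the structures, the bonds that change, the level, the medium and this question, and it could see no number of the calculation. The step drawn here, read from left to right, is a 1,3-dipolar cycloaddition of a diazo compound to an alkyne. Partner A is `CC(C)(C)[CH:3]=[N+:7]=[N-:1]`, which bears N1, C3 and N7, and partner B is `[CH:2]#[C:6]CC#N`, which bears C2 and C6.

C3 carries the tert-butyl group and one hydrogen and is bonded to N7, and N7 is bonded to the terminal N1. Partner A is drawn with a positive formal charge on N7 and a negative one on N1. In partner B, C2 is the terminal alkyne carbon, and C6 carries the cyanomethyl group. Two new bonds form, C3-C2 and N1-C6, and a five-membered ring of C3, N7, N1, C6 and C2 closes. C3-N7 drops to a single bond, and C2-C6 goes from the triple bond of partner B to the double bond of the product. The product is drawn with no formal charges.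

The forecaster reasoned that C3 would be the nucleophilic end of the dipole, made richer in electrons by the tert-butyl group. It reasoned that C2 would be the more electrophilic alkyne carbon owing to the cyanomethyl group on C6. It expected C3 to attack C2 and N1 to close onto C6. The forecaster expected the carbon-carbon contact to be clearly shorter than the nitrogen-carbon contact. It argued that the step would be strongly exothermic because weak pi bonds were traded for sigma bonds. The forecaster concluded that the transition state should lie early, with both forming bonds still long. The forecaster judged that diazo compounds and terminal alkynes would be good partners. It thought the cyanomethyl group would help the frontier-orbital match a little. It expected the tert-butyl group to add a cost at C3 that would roughly cancel its electronic benefit. The forecaster inferred one figure for the barrier and one length for each forming bond.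

By bond order is meant the Wiberg bond order in the IAO basis, by charge the IAO charge, at B3LYP-D3(BJ)/def2-SVP. In the calculation, the path runs in one stage. How long are the forming bonds at the saddle point? The optimised structure has a C3-C2 distance of 2.27 Å at the transition state. The forecast of 2.22 Å for C3-C2 turned out 0.05 Å too short, which counts as a hit. Beside it stands an N1-C6 distance of 2.36 Å. The forecast of 2.60 Å for N1-C6 turned out 0.24 Å too long. Next come a C3-C2 distance of 1.49 Å at the product end of the path and an N1-C6 distance of 1.43 Å.

What do the bond orders say at the saddle point? The structure carries C3-C2 with a bond order of 0.30 at the transition state and N1-C6 with a bond order of 0.22. Within the partners it has C3-N7 with a bond order of 1.33, C2-C6 with a bond order of 2.59 and N7-N1 with a bond order of 2.28. It also has a synchronicity of 0.83 at the transition state. C3-C2 has made 29% of its change in bond order at the transition state, and N1-C6 has made 20% of its change in bond order. The two forming bonds have made 24% of their change in bond order on average. As to the place of the saddle point along the path, the blind forecast that the transition state would be early holds: the saddle point is early.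

How much charge has crossed between the partners at that point? Partner A has given up 0.13 e of charge at the transition state, and partner B has taken up 0.13 e of charge at the transition state. What frontier orbitals do the partners bring? Partner A has the HOMO of partner A at -5.7 eV at B3LYP-D3(BJ)/def2-SVP and the LUMO of partner A at -1.2 eV at B3LYP-D3(BJ)/def2-SVP. Partner B has the HOMO of partner B at -8.1 eV at B3LYP-D3(BJ)/def2-SVP and the LUMO of partner B at 0.0 eV at B3LYP-D3(BJ)/def2-SVP. Which pairing has the narrower gap? The gap from the HOMO of partner B to the LUMO of partner A at B3LYP-D3(BJ)/def2-SVP, 6.9 eV, is larger than the gap from the HOMO of partner A to the LUMO of partner B at B3LYP-D3(BJ)/def2-SVP, 5.7 eV.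

Now the energies: unless something else is named, barriers are counted from the separated molecules and given in electronic energy, in the gas phase, at ωB97M-V/def2-TZVP//B3LYP-D3(BJ)/def2-SVP. How does the whole step come out? The calculation places it at a reaction energy of -63.4 kcal/mol at ωB97M-V/def2-TZVP//B3LYP-D3(BJ)/def2-SVP in the gas phase, in electronic energy, between the separate, relaxed molecules of the two sides. What does the saddle point cost, part by part? The 14.2 kcal/mol of electronic energy to distort partner A, the 8.4 kcal/mol of electronic energy to distort partner B and the electronic interaction energy of -14.9 kcal/mol between them add up to the barrier of 7.7 kcal/mol in electronic energy above the separated molecules at B3LYP-D3(BJ)/def2-SVP in the gas phase. Which partner pays more to reach its saddle-point shape? The electronic distortion energy of partner B at B3LYP-D3(BJ)/def2-SVP in the gas phase, 8.4 kcal/mol, is smaller than that of partner A, 14.2 kcal/mol.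

What does a continuum solvent do to the barrier? The barrier, counted from the separated molecules, rises by 1.1 kcal/mol on the way from the gas phase into the SMD (solvation model based on density) continuum model of acetonitrile, at B3LYP-D3(BJ)/def2-SVP, in electronic energy. The barrier, counted from the separated molecules, moves by 0.5 kcal/mol on the way from the gas phase into the SMD (solvation model based on density) continuum model of toluene, at B3LYP-D3(BJ)/def2-SVP, in electronic energy: the two values count as about the same. And a second continuum model? The barrier, counted from the separated molecules, rises by 1.6 kcal/mol on the way from the gas phase into a conductor-like polarizable continuum model of acetonitrile, at B3LYP-D3(BJ)/def2-SVP, in electronic energy. The barrier, counted from the separated molecules, moves by 0.9 kcal/mol on the way from the gas phase into a conductor-like polarizable continuum model of toluene, at B3LYP-D3(BJ)/def2-SVP, in electronic energy: the two values count as about the same.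

How high is the barrier across the functionals? With the saddle point and the minima on both sides kept as optimised at B3LYP-D3(BJ)/def2-SVP, the barrier in electronic energy above the separated molecules in the gas phase comes to 7.7 kcal/mol at B3LYP-D3(BJ)/def2-SVP, 8.8 kcal/mol at PBE0-D3(BJ)/def2-TZVP, 11.4 kcal/mol at ωB97X-D/6-311+G(d,p), 12.9 kcal/mol at ωB97X-D/def2-TZVP and 11.2 kcal/mol at ωB97M-V/def2-TZVP. The blind forecast of 16.0 kcal/mol for the barrier in electronic energy above the separated molecules at ωB97M-V/def2-TZVP//B3LYP-D3(BJ)/def2-SVP in the gas phase turned out 4.8 kcal/mol too high.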